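In the reaction `N#Cc1cccc([S@:1](=O)[O:9][CH2:5][CH:4]=[CH2:8])c1>>N#Cc1cccc([S@@:1](=O)([CH2:8][CH:4]=[CH2:5])=[O:9])c1`, the sulfur S1 carries three groups as drawn: an aryl ring with a cyano group meta to the sulfur, a doubly bonded oxygen, and the singly bonded oxygen O9. O9 carries the allyl chain through its methylene carbon C5; C5 is joined to the methine carbon C4, and C4 is joined by a double bond to the terminal methylene carbon C8.

The step drawn here, read from left to right, is a [2,3] rearrangement of an allyl sulfinate to an allyl sulfone.

The reactant is the allyl ester of an arenesulfinic acid, and the product is an aryl allyl sulfone. In this step, C5-O9 breaks and C8-S1 forms. C8-C4 drops to a single bond, C4-C5 rises to a double bond, and O9-S1 rises to a double bond. At the saddle point, the reacting atoms S1, O9, C5, C4 and C8 form a ring of five atoms. In the product, S1 bears the aryl ring, two doubly bonded oxygens and C8, and C5 is the terminal methylene carbon of the new alkene.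

The two barriers told here count from the reactant at its lowest located minimum; in this class one molecule passes through the saddle point; all at B3LYP-D3(BJ)/def2-SVP in the gas phase, the geometries and harmonic frequencies too. No vibration is ever at rest; what all of them keep at absolute zero is the zero-point energy, and its change enters the barrier. This step's barrier is 34.2 kcal/mol in electronic energy and 33.3 kcal/mol with zero-point energy: a correction of -0.9 kcal/mol. 48 steps counted for the class: a median correction of -1.1 kcal/mol, four in five between -1.4 kcal/mol and -0.9 kcal/mol; this step's correction lies at the upper end of that range. With 1.1 kcal/mol taken off, the electronic barrier met the barrier with zero-point energy within 0.3 kcal/mol in at least four of five counted steps; the same serves for a further step of the class. 34.2 kcal/mol less 1.1 kcal/mol leaves 33.1 kcal/mol; computed: 33.3 kcal/mol; the gap, 0.2 kcal/mol, lies inside the margin.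

How often such an estimate holds was counted on some computed cases of the class; for further cases it may hold less often.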